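Exam question: trace the reaction `c1csc([C:2]#[N+:8][O-:9])c1.COC[CH:6]=[CH2:5]>>COC[C@H:6]1[C:2](c2cccs2)=[N:8][O:9][CH2:5]1` from its reactant end to its product end, and state where the transition state lies and how high it stands.

Answer: two bonds have to be made. C2-C6 forms between the carbon of the nitrile oxide and the substituted alkene carbon, and O9-C5 forms between the oxygen of the nitrile oxide and the methylene end of the alkene. No bond is drawn as breaking outright. C6-C5 drops to a single bond. C2-N8 is drawn triple on the left and double on the right, and O9-N8 is drawn single on both sides. On the left N8 bears a formal positive charge and O9 a formal negative charge; on the right both atoms are neutral. The thiophene ring is attached to C2 on both sides of the arrow, and the methoxymethyl group is attached to C6. Each end of the chain C2, N8, O9 is thus tied to one alkene carbon, so a five-membered ring closes, made of C2, N8, O9, C5 and C6. C6 is a stereocentre in the drawn product.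

The step drawn here, read from left to right, is a 1,3-dipolar cycloaddition of a nitrile oxide to an alkene.

Energies and bond orders along the path need their convention. The setting, unless another is named: electronic energy, B3LYP-D3(BJ)/def2-SVP, the gas phase, with a barrier measured from the complex of the two partners. The bond orders are of Wiberg's kind, in the IAO basis and the charges are IAO charges.

The atoms to watch are C2 and C6 in one new bond and O9 and C5 in the other. At 26% of the stretch of the path in which the bonds change, the electronic energy at B3LYP-D3(BJ)/def2-SVP in the gas phase is 17.9 kcal/mol above the complex of the two partners, with C2-C6 at 2.34 Å (bond order 0.18), O9-C5 at 2.34 Å (0.16).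

Where does the transition state lie? 36% of the stretch of the path in which the bonds change lies before the transition state. Is that early or late? Early or late is judged here by the bond orders: on average the two forming bonds have come 29% of their way at the transition state (early under 40%, late over 60%), which makes it early; the place on the way, in per cent of the stretch, is a second measure.

How high does the transition state stand? The calculation gives a barrier of 19.0 kcal/mol above the complex of the two partners, in electronic energy at B3LYP-D3(BJ)/def2-SVP in the gas phase. Beside it stands a barrier of 20.9 kcal/mol above the complex of the two partners, in electronic energy at ωB97M-V/def2-TZVP//B3LYP-D3(BJ)/def2-SVP in the gas phase.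

The path has a single stage.

The same atom pairs, C2 with C6 and O9 with C5, are the ones to read again. At 98% of the stretch of the path in which the bonds change, the electronic energy at B3LYP-D3(BJ)/def2-SVP in the gas phase is 22.3 kcal/mol below the complex of the two partners, with C2-C6 at 1.59 Å (bond order 0.93), O9-C5 at 1.60 Å (0.86).

From the point at 98% of that stretch the energy has 11.8 kcal/mol yet to fall to the minimum at the product end of the path. The step has a -34.1 kcal/mol reaction energy between the minima at the two ends of the path, in electronic energy at B3LYP-D3(BJ)/def2-SVP in the gas phase. With the geometries unchanged, a better level, ωB97M-V/def2-TZVP, gives this step a reaction energy of -43.0 kcal/mol.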